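How high is the barrier of `O=[C:4](O)[O:9][C:8](=O)[O:1]O>>O=[C:8]=[O:9].O=[C:4](O)[O:1]O`, and what margin do I keep on a further step of the same class?

Let us begin with the bonds to be made and broken: C4-O1 forms, C4-O9 and C8-O1 break, and C8-O9 rises to a double bond. Sorted by what happens to the bonds, this step stands with steps that start from one molecule, from two public data sets, recomputed at one level, in which likewise a carbon-oxygen bond forms, two carbon-oxygen bonds break and a carbon-oxygen single bond becomes a double bond. Membership goes by the changing bonds and by which of them share an atom, not by what else the molecule bears; the largest member has 10 non-hydrogen atoms.

Now take the drawing slowly, from the left of the arrow. The reactant is a single open-chain molecule, and O9 is the oxygen that bridges its two carbonyl carbons, C4 and C8. Beside O9, C4 bears a carbonyl oxygen and a hydroxyl group. Beside O9, C8 bears a carbonyl oxygen and O1. O1 is the inner oxygen of a hydroperoxy group, and the outer oxygen of that group carries the hydrogen. None of the four reacting atoms bears a hydrogen, and no atom carries a formal charge in the reactant or in either product. At the saddle point C4, O9, C8 and O1 form a ring of four atoms. Two molecules stand on the right of the arrow. One is carbon dioxide, in which C8 holds O9 as a doubly bonded partner beside its carbonyl oxygen. In the other, the new bond is C4-O1: C4 bears the hydroperoxy group where O9 stood.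

The two barriers are taken from the minimum at the reactant end of the path; one level serves throughout, B3LYP-D3(BJ)/def2-SVP, for geometries and harmonic frequencies too; free energies are for an ideal gas at 1 atm, 298.15 K; in this class one molecule passes through the saddle point. The Gibbs free energy of activation is the electronic barrier plus the changes in zero-point energy and thermal enthalpy, plus the entropy term, which is minus the temperature times the change in entropy. This step's barrier goes from 39.7 kcal/mol in electronic energy to 38.8 kcal/mol in free energy: by -0.9 kcal/mol. 110 steps counted for the class: a median correction of -2.1 kcal/mol, four in five between -3.4 kcal/mol and -0.9 kcal/mol; this step's correction lies at the upper end of that range. An estimate for a further step of the class: its electronic barrier with 2.1 kcal/mol taken off, give or take 1.3 kcal/mol; at least four counted steps in five bear that out. On this step the rule predicts 37.6 kcal/mol, the calculation finds 38.8 kcal/mol, 1.2 kcal/mol away, inside the margin.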